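`O=C(C(F)(F)F)[C:9]#[N+:4][S-:8].C/[N:3]=[CH:1]/CC(F)(F)F`

The bonds to be made and broken run between the labelled atoms C9, N4, S8, C1 and N3, and all five stand in the reaction as drawn: `O=C(C(F)(F)F)[C:9]#[N+:4][S-:8].C/[N:3]=[CH:1]/CC(F)(F)F>>C[N:3]1[S:8][N:4]=[C:9](C(=O)C(F)(F)F)[C@@H:1]1CC(F)(F)F`. The step drawn here, read from left to right, is a 1,3-dipolar cycloaddition of a nitrile sulfide to an imine. This way round is one of two ways in which these two partners could add; calculation alone does not settle which way such partners take in an experiment.

Two bonds form, C9-C1 and S8-N3, and no bond is drawn as breaking outright. The partner `O=C([C:9]#[N+:4][S-:8])C(F)(F)F` is an open chain at its reacting end: C9 is triply bonded to N4, and N4 is bonded to S8. N4 carries a formal positive charge and S8 a formal negative charge. C9 has one further neighbour, the carbon of a carbonyl group, and that carbonyl carbon bears a trifluoromethyl group. The other partner, `C/[N:3]=[CH:1]/CC(F)(F)F`, is an open-chain imine with C1 and N3 joined by a double bond. N3 bears a methyl group. C1 bears one hydrogen and a methylene group, and that methylene group carries a trifluoromethyl group.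

The product `C[N:3]1[S:8][N:4]=[C:9](C(=O)C(F)(F)F)[C@@H:1]1CC(F)(F)F` is one neutral molecule with a five-membered ring made of S8, N3, C1, C9 and N4. In that ring S8 is bonded to both nitrogens. C1-N3 drops to a single bond. C9-N4, triple in the open chain, is a double bond in the ring, and the formal charges on N4 and S8 are gone. N3 now has three single bonds, to its methyl carbon, to C1 and to S8. C9 has the carbonyl carbon, N4 and C1 as neighbours. C1 has four different neighbours, namely hydrogen, the methylene carbon, N3 and C9, and it is drawn as a stereocentre with one set configuration.

Electronic energies in the gas phase are used throughout; the two levels differ in how the energy is computed, not in the structures: the geometries are those of B3LYP-D3(BJ)/def2-SVP; a reaction energy is the difference between the separate, relaxed molecules of the two sides. At B3LYP-D3(BJ)/def2-SVP this step's reaction energy is -34.5 kcal/mol; at B3LYP-D3(BJ)/def2-TZVP it is -32.1 kcal/mol; the shift is +2.4 kcal/mol. Among the 69 steps counted for this class, the shift has a median of +5.1 kcal/mol, eight of ten from +3.6 kcal/mol to +6.6 kcal/mol; this step is not among those counted; it lies under that span. For a further step of this class, the class's rule gives that step's reaction energy at B3LYP-D3(BJ)/def2-TZVP as the one at B3LYP-D3(BJ)/def2-SVP plus 5.1 kcal/mol, with a margin of 1.5 kcal/mol, as far as that span reaches from the median; that margin is on the change of level alone. Applied to this step, the rule turns -34.5 kcal/mol into -29.4 kcal/mol (plus 5.1 kcal/mol); the calculation at B3LYP-D3(BJ)/def2-TZVP has -32.1 kcal/mol, 2.7 kcal/mol away, outside the margin. With the geometries unchanged, a better level, ωB97M-V/def2-TZVP, gives this step a reaction energy of -45.2 kcal/mol.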